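The forecaster could see the drawn structures, the list of bonds that change, and the level and medium; it could see no energy, no length and no bond order. What the drawing shows is this. The reactant `[H]/N=[C:6](/[O:2][CH:1](C)[OH:5])[C:8](=C)C` carries a hydroxyl group on C1, and C1 is joined through O2 to the imine carbon C6, which in turn bears the isopropenyl carbon C8. The products are `C[CH:1]=[O:5]`, `C=[CH:8]C` and `N=[C:6]=[O:2]`. To get there, H5 must leave O5, so O5-H5 breaks and C8-H5 forms. C1-O2 breaks and C6-C8 breaks as well. C1-O5 rises to a double bond, and C6-O2 rises to a double bond. The reacting atoms form a ring of six atoms at the transition state.

From this the forecaster reasoned toward a barrier. It reasoned that a neutral fragmentation of this kind would normally be costly, since bond breaking was thought to run in front of bond making. The forecaster argued that polarity should help here, so it expected a barrier below that of an unassisted process of the same type. The hydroxyl group was thought to give up its hydrogen readily, and the isopropenyl group was expected to take it up willingly. The forecaster assumed that O2 and the nitrogen could absorb electron density as the acetal carbon-oxygen bond stretches. For the geometry, the forecaster pictured this bond as weak and expected its cleavage to be advanced at the saddle point. The hydrogen was expected to be roughly midway in its transfer, which should fix the length of the new carbon-hydrogen bond. Weighing these, the forecaster concluded that the saddle point would lie about midway between reactant and products.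

Now to the computed geometry. The hydrogen starts with an O5-H5 distance of 0.97 Å at the reactant end of the path, and the optimised saddle point has a C8-H5 distance of 1.29 Å at the transition state and an O5-H5 distance of 1.31 Å. On the new bond to carbon, the forecast of 1.45 Å for C8-H5 came out 0.16 Å too long. The acetal bond begins with a C1-O2 distance of 1.44 Å at the reactant end of the path and shows a C1-O2 distance of 2.06 Å at the transition state. The forecast of 1.85 Å for C1-O2 came out 0.21 Å too short. The carbon-carbon bond goes from a C6-C8 distance of 1.50 Å at the reactant end of the path to a C6-C8 distance of 1.77 Å at the transition state. The motion across the saddle point is described by a single imaginary frequency of 1097i cm-1; within it, C8-H5 makes up 48% of the stretching of the four forming and breaking bonds in the imaginary mode, and O5-H5 makes up 48% of the stretching of the four forming and breaking bonds in the imaginary mode.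

How far each bond has come is a matter of bond orders; by bond order is meant the Wiberg bond order in the IAO basis, by charge the IAO charge, at B3LYP-D3(BJ)/def2-SVP. In the calculation, C1-O2 stands at 69% of its change in bond order at the transition state, and C6-C8 stands at 39% of its change in bond order. For the hydrogen transfer, C8-H5 stands at 50% of its change in bond order and O5-H5 stands at 60% of its change in bond order. Over the whole set, the four forming and breaking bonds have made 55% of their change in bond order on average, with a synchronicity of 0.88 at the transition state. Regarding the place of the saddle point on the path, the blind forecast that the transition state would be central holds: the saddle point is central.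

The energy remains. In what follows, energies are given in electronic energy at M06-2X/def2-TZVP//B3LYP-D3(BJ)/def2-SVP in the gas phase, unless something else is named, and a barrier is counted from the minimum at the reactant end of the path. The two ends of the path are separated by a reaction energy of 1.7 kcal/mol in electronic energy between the minima at the two ends of the path at M06-2X/def2-TZVP//B3LYP-D3(BJ)/def2-SVP in the gas phase. Across the three functionals applied, keeping the structures of the saddle point and of the minima on both sides as B3LYP-D3(BJ)/def2-SVP gave them, the barrier in electronic energy above the minimum at the reactant end of the path in the gas phase is 53.9 kcal/mol at B3LYP-D3(BJ)/def2-SVP, 62.2 kcal/mol at ωB97M-V/def2-TZVP and 64.3 kcal/mol at M06-2X/def2-TZVP. As to the height of the climb, the blind forecast of 33.0 kcal/mol for the barrier in electronic energy above the minimum at the reactant end of the path at M06-2X/def2-TZVP//B3LYP-D3(BJ)/def2-SVP in the gas phase came out 31.3 kcal/mol too low.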